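`Fc1ccccc1/[N:3]=[CH:4]/[C:9]1=[C:1]([CH3:8])CCC1>>Fc1ccccc1[NH:3]/[CH:4]=[C:9]1/CCC[C:1]1=[CH2:8]`

`C1CC(/[N:3]=[CH:4]/[C:9]2=[C:1]([CH3:8])CCC2)C1>>C1CC([NH:3]/[CH:4]=[C:9]2/CCC[C:1]2=[CH2:8])C1`

The two reactions drawn here belong to one class: read from left to right, each is a [1,5] sigmatropic shift of hydrogen from a methyl group, cis to the imine carbon and facing the lone pair of nitrogen, to the nitrogen of a 1-azadiene, giving a dienamine.

One thing differs between the two drawings: the group on N3. Everything else in the starting materials is the same. Each is built on a five-membered carbon ring with one double bond in the ring, between C1 and C9. C1 carries the methyl carbon C8, and C9 carries the imine carbon C4, which is double-bonded to N3. In the 2-fluorophenyl member, N3 holds a benzene ring with fluorine on the ring carbon next to the one attached to nitrogen. In the cyclobutyl member, N3 holds a saturated four-membered carbon ring through one of its ring carbons. In each member the changed group sits directly on N3, an atom that gains a bond in the reaction.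

The same bonds change in both reactions. H8 moves from C8 to N3: H8-C8 breaks and H8-N3 forms. The double bonds shift along the chain: C8-C1 rises to a double bond, C1-C9 drops to a single bond, C9-C4 rises to a double bond, and C4-N3 drops to a single bond. Each product keeps the five-membered ring, now with no double bond inside it. C8 is a methylene end on C1, and C9 is double-bonded to C4. N3 now bears the former H8, C4 and its unchanged group.

Gaps of 1.0 kcal/mol or less are left uncalled; the two barriers have the same kind of zero: the reactant at its lowest located minimum; every barrier below is an electronic energy at B3LYP-D3(BJ)/def2-SVP; the energies in both media rest on the geometries optimised in the gas phase. In the gas phase one finds a barrier of 28.1 kcal/mol for the 2-fluorophenyl member and of 29.4 kcal/mol for the cyclobutyl member: the 2-fluorophenyl member has the lower barrier, by 1.3 kcal/mol. For the 2-fluorophenyl member the barrier in a conductor-like polarizable continuum model of acetonitrile is 28.9 kcal/mol, for the cyclobutyl member it is 30.6 kcal/mol; the 2-fluorophenyl member's is the lower by 1.7 kcal/mol. The barriers move by +0.8 kcal/mol for the 2-fluorophenyl member and by +1.2 kcal/mol for the cyclobutyl member between the gas phase and the conductor-like model of acetonitrile; the gap, the cyclobutyl member's barrier less the 2-fluorophenyl member's, goes from +1.3 kcal/mol to +1.7 kcal/mol: a move of 0.4 kcal/mol. Taking the counted pairs of the class together, 163 pairs of 135 reactions, a gap moves by 0.4 kcal/mol in the median where a barrier moves by 0.5 kcal/mol (sizes alone), and by 1.0 kcal/mol or less in eight pairs of ten; of the 91 pairs whose gap is called in the gas phase, the order in the conductor-like model of acetonitrile is the same in 85, the reverse in none and too close to call in 6; the class's count takes in this pair too. With a further pair of the class in view, the gap in the conductor-like model of acetonitrile is usually found within 1.0 kcal/mol of the gap in the gas phase; against a gap's 0.4 kcal/mol, a barrier's own median move is 0.5 kcal/mol: more, but not twice as much; none of these numbers says how accurate the continuum model is. This pair's gap moves by 0.4 kcal/mol, within the allowance of 1.0 kcal/mol; the 2-fluorophenyl member has the lower barrier in the gas phase and in the conductor-like model of acetonitrile alike: the order holds.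

How often such an estimate holds was counted on some computed cases of the class; for further cases it may hold less often.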